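`C[CH2:6][CH2:9][C:5](=O)C(N)(O)O`

Question: what does exchanging the group on C5 do to the barrier of this four-centre fragmentation, and what differs at the saddle point?

Read the structures as drawn. The amino(dihydroxy)methyl member is `C[CH2:6][CH2:9][C:5](=O)C(N)(O)O`, and the methylideneamino member is `C=N[C:5](=O)[CH2:9][CH2:6]C`. In both, C5 is a carbonyl carbon bonded to the methylene carbon C9, and C9 is bonded to C6, which bears H6 and a methyl group. In the products, C5-H6 forms, C6-H6 breaks and C9-C5 breaks, and C9-C6 rises to a double bond, giving propene `C=CC` next to a formyl compound, `NC(O)(O)[CH:5]=O` or `C=N[CH:5]=O`. The reacting atoms form a ring of four atoms at the transition state. The varied group sits directly on C5, an atom that gains one bond and gives up another. In one member it is a saturated carbon carrying an amino group and two hydroxyl groups. In the other it is an imine nitrogen with a terminal methylene carbon.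

The forecaster reasoned that negative charge would collect on C5 at the saddle point. It reasoned that a group able to spread that charge would bring the barrier down. The forecaster pictured the imine double bond as an acceptor that could carry the charge over the nitrogen to the terminal carbon. To the forecaster the saturated group could only withdraw through the single bonds, and it was thought to restrict the geometry around the ring. The forecaster therefore expected the methylideneamino member to have the lower barrier, by a clear margin.

On conventions: the level is B3LYP-D3/TZVP in the gas phase and the energies are given in electronic energy, unless something else is named; a barrier is counted from the reactant as the data set optimised it on its own. The energies are the RGD1 data set's own, at B3LYP-D3/TZVP; the set assigned each saddle point to its reaction with a trained classifier and reports no path followed from any of them at a DFT level; bond orders and charges are ours, at B3LYP-D3(BJ)/def2-SVP on the data set's geometries. As to which member lies below: the blind forecast that the methylideneamino member would have the lower barrier does not hold: the barrier in electronic energy at B3LYP-D3/TZVP in the gas phase (above the reactant as the data set optimised it on its own) for the methylideneamino member, 86.2 kcal/mol, is higher than that for the amino(dihydroxy)methyl member, 69.5 kcal/mol. The blind forecast of 3.0 kcal/mol for the gap by which the methylideneamino member would lie below the other, both barriers taken in electronic energy at B3LYP-D3/TZVP in the gas phase (above the reactant as the data set optimised it on its own), came out 19.7 kcal/mol too large. Stated from one member to the other, the barrier in electronic energy at B3LYP-D3/TZVP in the gas phase (above the reactant as the data set optimised it on its own) of the amino(dihydroxy)methyl member lies 16.7 kcal/mol below that of the methylideneamino member. On the product side, the reaction energy in electronic energy at B3LYP-D3/TZVP in the gas phase (between the molecules of the two sides, each as the data set optimised it on its own) for the methylideneamino member, 28.4 kcal/mol, and that for the amino(dihydroxy)methyl member, 28.0 kcal/mol, are about the same.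

Now the two transition states, bond by bond. For the words on progress, by bond order is meant the Wiberg bond order in the IAO basis, at B3LYP-D3(BJ)/def2-SVP on the data set's geometries. The group stands on C5. The bond to ask about next is C9-C5, whose carbon partner leaves C5: C9-C5 at the transition state of the methylideneamino member, 1.71 Å, is longer than that bond at the transition state of the amino(dihydroxy)methyl member, 1.64 Å. Then the new bond at the same atom: C5-H6 at the transition state of the amino(dihydroxy)methyl member, 1.18 Å, is shorter than that bond at the transition state of the methylideneamino member, 1.23 Å. At the far carbon, C6-H6 at the transition state of the methylideneamino member, 1.73 Å, is shorter than that bond at the transition state of the amino(dihydroxy)methyl member, 1.79 Å. Within the amino(dihydroxy)methyl member, at the transition state of the amino(dihydroxy)methyl member, C5-H6 is further along than C9-C5, and at the transition state of the amino(dihydroxy)methyl member, C6-H6 and C5-H6 are about equally far along. Within the methylideneamino member, at the transition state of the methylideneamino member, C9-C5 is less advanced than C5-H6, and at the transition state of the methylideneamino member, C6-H6 and C5-H6 are about equally far along. Side by side, the two members are about the same in the share of its change in bond order that C5-H6 has made, the share of its change in bond order that C6-H6 has made and the share of its change in bond order that C9-C5 has made, all at the transition state. On position, the transition state is late in both members.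

Which distance at the transition state goes with the lower barrier in this pair?

In this pair the lower barrier in electronic energy at B3LYP-D3/TZVP in the gas phase goes with the shorter C9-C5 distance at the transition state.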